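At the reactant end of the path, before any bond has started to change, stands the molecule `O=Cc1cccc(C2=CC(=O)C(=O)O2)c1`, and the step as drawn is `O=Cc1cccc([C:6]2=[CH:2][C:3](=[O:4])[C:7](=[O:1])[O:9]2)c1>>O=Cc1cccc([C:6]([CH:2]=[C:3]=[O:4])=[O:9])c1.[C-:7]#[O+:1]`. As drawn, from left to right, this step is a loss of carbon monoxide from a furan-2,3-dione to an alpha-oxoketene. The reactant holds a five-membered ring of four carbons and one oxygen, and a benzene ring is attached to it. Read round the five-membered ring, the atoms run O9, C6, C2, C3, C7 and back to O9. Two carbonyl groups stand side by side in this ring. C3 carries O4 as a ketone, with C2 and C7 as its carbon neighbours. C7 carries O1 by a double bond and O9 by a single bond: it is the carbonyl carbon of a cyclic ester. C6 and C2 are joined by a double bond. C2 bears one hydrogen. C6 bears the benzene ring as well as O9. On the benzene ring a formyl group stands on the carbon one position removed from the carbon bonded to C6, with one ring carbon between the two, and this group is drawn the same on both sides of the arrow.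

The right-hand side shows two molecules, `[O:4]=[C:3]=[CH:2][C:6](=[O:9])c1cccc(C=O)c1` and `[C-:7]#[O+:1]`. Two bonds break, O9-C7 and C7-C3, and both of them are bonds of C7. C7 leaves the ring with O1 as carbon monoxide, and C7-O1 rises to a triple bond. O9 stays on C6, where O9-C6 rises to a double bond. C6 is then a ketone carbon that bears the benzene ring. C2-C6 drops to a single bond, and C3-C2 rises to a double bond. C3 now has double bonds to C2 and to O4, the ketene unit of the product, and C3-O4 is drawn as a double bond on both sides of the arrow. C2, still with its hydrogen, stands between the ketone carbon C6 and the ketene carbon C3. No bond forms between atoms that are unbonded in the reactant: the five-membered ring opens, and O9, C6, C2, C3 and O4 remain one chain.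

Counted from the minimum at the reactant end of the path, the energies are electronic, at B3LYP-D3(BJ)/def2-SVP in the gas phase; how far a bond has come is measured by the share made of its change in Wiberg bond order from end to end of the path. The barrier comes to 27.5 kcal/mol, the reaction energy to +17.9 kcal/mol. At the saddle point O9-C7 measures 2.07 Å (bond order 0.25) and C7-C3 measures 2.06 Å (bond order 0.37). The 158 steps of its class, computed alike, have a median of 69% for how far the two breaking bonds have come at the saddle point, and eight of ten lie between 65% and 74%; here it is 67% on the mean: this step lies inside that span. These steps split at their median reaction energy, +18.8 kcal/mol: the less uphill half has its saddle points at a median of 67%, the other half at 72%: in this class the bonds have come less far at the saddle points of the less uphill steps; this step is of the less uphill half. Three classes computed alike, in the order of their median reaction energies, each with that median and with the median of how far the bonds have come at its saddle points: 149 steps of the kind a 1,3-dipolar cycloaddition of a nitrile imine to an alkyne: -107.9 kcal/mol, 15%; 165 steps of the kind a hetero-Diels-Alder reaction of a heterodiene with an alkene: -29.0 kcal/mol, 35%; this step's own class, 158 steps: +18.8 kcal/mol, 69%. Over the steps of this step's class the bond in O9-C7's place is the further along at the saddle point in 78 of every 100, the one in C7-C3's place in 0; in 22 the two are level or no call can be made; in this step O9-C7 is the further along. On a next step of this step's class allow for 5 points to either side of the class's median: eight of ten or more of its steps lie within that; less far the less uphill that next step is.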